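`C[C:8](C)=[CH2:2].FC(F)(F)[C:9](=[O:10])[O:3][OH:4]>>C[C:8]1(C)[CH2:2][O:4]1.FC(F)(F)[C:9]([OH:10])=[O:3]`

`C[C:8](C#N)=[CH2:2].FC(F)(F)[C:9](=[O:10])[O:3][OH:4]>>C[C@@:8]1(C#N)[CH2:2][O:4]1.FC(F)(F)[C:9]([OH:10])=[O:3]`

Each of the two reactions drawn here, read from left to right, is an epoxidation of an alkene by a peracid (the Prilezhaev reaction).

The single change between the two structures is one group on C8 of the alkene: a methyl group in the methyl member, a cyano group in the cyano member. The alkene of the methyl member is isobutene, with two methyl groups on C8; that of the cyano member is methacrylonitrile, with one methyl group and the cyano group on C8. In each, C2 is a methylene end doubly bonded to C8. The oxidant in both reactions is trifluoroperacetic acid: C9 carries a trifluoromethyl group, the carbonyl oxygen O10 and the peroxide chain of O3 and O4, which ends in H4. In both members, C2-O4, C8-O4 and H4-O10 form, while O4-O3 and O4-H4 break. C2-C8 drops to a single bond, O3-C9 rises to a double bond and C9-O10 drops to a single bond. The changed group sits directly on C8, an atom that gains a bond to O4. One product is an epoxide, a three-membered ring of one oxygen and two carbons, with the changed group on a ring carbon. The other product, the same in both reactions, is trifluoroacetic acid.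

For either member a barrier is the height above the separated molecules; both kinds of energy are computed on one set of geometries, optimised at B3LYP-D3(BJ)/def2-SVP, with the harmonic frequencies from there; which barrier is the lower is said only for gaps over 1.0 kcal/mol; the level B3LYP-D3(BJ)/def2-SVP and the gas phase apply to every barrier here; the free energies are for 298.15 K, each molecule taken as an ideal gas at 1 atm; two freely moving molecules have become one body at the saddle point, which trades translation and rotation for vibration, and the free energy counts this trade where the electronic energy does not. The methyl member's barrier stands at 4.7 kcal/mol and the cyano member's at 11.4 kcal/mol in electronic energy: the two lie 6.7 kcal/mol apart, and the methyl member has the lower barrier. For the methyl member the barrier in free energy is 14.6 kcal/mol, for the cyano member it is 21.9 kcal/mol, a gap of 7.3 kcal/mol with the methyl member as the lower. The change from electronic energy to free energy moves the methyl member's barrier by +9.9 kcal/mol and the cyano member's by +10.5 kcal/mol; with its sign, as the cyano member's barrier less the methyl member's, the gap reads +6.7 kcal/mol and then +7.3 kcal/mol: a move of 0.6 kcal/mol. Among 551 counted pairs that 404 reactions of the class form, by size, the median move is 10.9 kcal/mol for a barrier and 0.3 kcal/mol for a gap, and eight gaps of ten move by 0.8 kcal/mol or less; the order that is called in electronic energy, in 390 pairs, stands in free energy in 361, is turned round in none and is too close to call in 29; the count takes in this pair too. If a further pair of this class is in question, the gap in electronic energy carries over to free energy as it is, within 0.8 kcal/mol in eight cases of ten; a barrier by itself moves by 10.9 kcal/mol in the median, at least twice as far as a gap (0.3 kcal/mol); none of these numbers says how accurate the harmonic treatment is. Worked on this pair: a move of 0.6 kcal/mol, within the allowance of 0.8 kcal/mol; the pair's order holds: the methyl member has the lower barrier in electronic energy and in free energy.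

How often such an estimate holds was counted on some computed cases of the class; for further cases it may hold less often.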